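`CC(C)/[CH:2]=[CH:8]\[CH2:5][O:9][C:7]#[N:6]>>CC(C)[C@@H:2]([CH:8]=[CH2:5])[N:6]=[C:7]=[O:9]`

`CC(C)O/[CH:2]=[CH:8]\[CH2:5][O:9][C:7]#[N:6]>>CC(C)O[C@@H:2]([CH:8]=[CH2:5])[N:6]=[C:7]=[O:9]`

Read from left to right, both reactions drawn here are of one class: each is a [3,3]-sigmatropic rearrangement of an allylic cyanate or thiocyanate to an isocyanate or isothiocyanate.

The single change is the group on C2: an isopropyl group, bonded through carbon, in the isopropyl member; an isopropoxy group, bonded through oxygen, in the isopropoxy member. The rest of the skeleton is common to both. Each reactant is an allylic cyanate: C2 and C8 share a cis double bond, C8 carries the methylene carbon C5, C5 is bonded to O9, and O9 is bonded to the cyano group, with C7 triple-bonded to N6. Now the bonds, the same for both members. N6-C2 forms and O9-C5 breaks. Along the way C8-C2 drops to a single bond, C5-C8 rises to a double bond, C7-O9 rises to a double bond, and N6-C7 drops to a double bond. The reacting atoms N6, C7, O9, C5, C8 and C2 form a ring of six atoms in the transition state. Note for later: the changed group sits right on a reacting atom. C2 is the carbon that takes the new bond to N6. Each product is an allylic isocyanate: C2 now bears the changed group, a hydrogen, the vinyl group made of C8 and C5, and N6, while N6, C7 and O9 make up the isocyanate group. C2 is a stereocentre in the product.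

Each structure is optimised at B3LYP-D3(BJ)/def2-SVP, and the harmonic frequencies are computed on it at the same level; the two barriers have the same kind of zero: the reactant at its lowest located minimum; the numbers compared are barriers at B3LYP-D3(BJ)/def2-SVP in the gas phase; which barrier is the lower is said only for gaps over 1.0 kcal/mol; for the free energies every molecule counts as an ideal gas at 1 atm and 298.15 K. The isopropyl member comes to a barrier of 15.1 kcal/mol in electronic energy, the isopropoxy member to one of 9.3 kcal/mol: the isopropoxy member has the lower barrier, by 5.8 kcal/mol. For the isopropyl member the barrier in free energy is 14.7 kcal/mol, for the isopropoxy member it is 8.7 kcal/mol; the isopropoxy member's is the lower by 6.0 kcal/mol. The change from electronic energy to free energy moves the isopropyl member's barrier by -0.4 kcal/mol and the isopropoxy member's by -0.6 kcal/mol; the gap, the isopropoxy member's barrier less the isopropyl member's, goes from -5.8 kcal/mol to -6.0 kcal/mol: a move of 0.2 kcal/mol. Taking the counted pairs of the class together, 206 pairs of 148 reactions, the median size of a barrier's move is 0.6 kcal/mol, that of a gap's move 0.4 kcal/mol; 1.1 kcal/mol or less is the move of eight gaps in ten; among the 141 pairs with a called gap in electronic energy the order is the same in free energy for 125, the other way round for none and too close to call for 16; this pair is one of those counted. For a further pair of this class, the gap in electronic energy carries over to free energy as it is, within 1.1 kcal/mol in eight cases of ten; the barriers themselves move somewhat further: 0.6 kcal/mol in the median against 0.4 kcal/mol, less than twice as far; these numbers are on the change of the kind of energy alone, not on how true the harmonic treatment is. This pair's gap moves by 0.2 kcal/mol, within the allowance of 1.1 kcal/mol; and the order stands: the lower barrier is the isopropoxy member's in electronic energy and in free energy.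

How often such an estimate holds was counted on some computed cases of the class; for further cases it may hold less often.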